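I look at the drawing and take stock. The step as drawn is `CC(=O)OCC1(COC(C)=O)C[C:7](=[O+:3][O-:8])C1>>CC(=O)OCC1(COC(C)=O)C[C:7]2(C1)[O:3][O:8]2`. The carbon ring has four members. C7 belongs to that ring and has a methylene group on each side. It carries no hydrogen. Opposite C7 in the ring stands a quaternary carbon with two identical arms, each a methylene group tied to the oxygen of an acetate ester. O3 sits on C7 with a double bond and wears the formal positive charge. O8 hangs on O3 with the formal negative charge, and it is the end of the chain.

The step drawn here, read from left to right, is a closure of a carbonyl oxide to a dioxirane.

I list the bond changes. C7-O8 forms. C7-O3 drops to a single bond. O3 and O8 stay joined. So C7, O3 and O8 end up in a closed ring, and both formal charges are gone. The new ring has three members and shares one carbon with the four-membered ring. In the product I count four single bonds on C7: two to ring carbons, two to oxygen.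

Four questions now. How long is C7-O8 at the saddle point? How much double bond remains in C7-O3 there? Does charge shift between C7 and O8 on the way? How high is the climb, and where does it end?

I fix the terms. By bond order is meant the Wiberg bond order in the IAO basis, by charge the IAO charge, at B3LYP-D3(BJ)/def2-SVP.

The transition state has a C7-O8 distance of 1.99 Å at the transition state and C7-O8 with a bond order of 0.35. Beside them I put C7-O3 with a bond order of 1.38. C7-O8 has covered 13% of the way to its product bond order. The transition state is early. I turn to the product, which has a C7-O8 distance of 1.38 Å at the product end of the path.

I take the charges next. The reactant end has a charge of 0.32 e on C7 at the reactant end of the path and a charge of -0.48 e on O8. The saddle point has a charge of 0.44 e on C7 at the transition state and a charge of -0.44 e on O8.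

Does anything sit between the two ends of the path? The path has a single stage.

That leaves the energy. Unless the sentence names something else, read every energy as electronic energy at ωB97M-V/def2-TZVP on geometries from B3LYP-D3(BJ)/def2-SVP in the gas phase and every barrier as measured from the reactant at its lowest located minimum. For the climb I have a barrier that comes to 18.6 kcal/mol above the reactant at its lowest located minimum, in electronic energy at ωB97M-V/def2-TZVP//B3LYP-D3(BJ)/def2-SVP in the gas phase. The step closes with a reaction energy that comes to -25.3 kcal/mol between the reactant and the product, each at its lowest located minimum, in electronic energy at ωB97M-V/def2-TZVP//B3LYP-D3(BJ)/def2-SVP in the gas phase.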